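For `CC(=O)[N-:8]/[N+:9](C)=[N:2]/C.C[C:3](CC#N)=[CH2:1]>>CC(=O)[N:8]1[N:9](C)[N:2](C)[CH2:1][C@:3]1(C)CC#N`, the bonds to be made are N2-C1 and N8-C3. The step drawn here, read from left to right, is a 1,3-dipolar cycloaddition of an azimine to an alkene. The azimine `C/[N:2]=[N+:9](\C)[N-:8]C(C)=O` is an open chain of three nitrogens, N8, N9 and N2. N8 is a terminal nitrogen with the acetyl group and the formal negative charge. N9, the middle atom, bears a methyl group and the formal positive charge, and it is joined by a double bond to N2, the other terminal nitrogen, which bears a methyl group. The alkene `[CH2:1]=[C:3](C)CC#N` has its double bond between C1, a methylene end, and C3, which bears a methyl group and a cyanomethyl group. On the product side stands the single neutral molecule `CC(=O)[N:8]1[N:9](C)[N:2](C)[CH2:1][C@:3]1(C)CC#N`, a saturated five-membered ring of N8, N9, N2, C1 and C3. No drawn bond is lost outright: C1-C3 drops to a single bond, and N2-N9 drops to a single bond. C3 is a stereocentre in the product, drawn as one configuration, and bears N8, C1, the methyl group and the cyanomethyl group. All energies are electronic energies in the gas phase; both levels are run on one set of geometries, from B3LYP-D3(BJ)/def2-SVP; each reaction energy is taken between the separate, relaxed molecules of the two sides. At M06-2X/def2-TZVP this step's reaction energy is -44.4 kcal/mol; at ωB97M-V/def2-TZVP it is -46.4 kcal/mol; that is a shift of -2.0 kcal/mol. Within the class, over 232 counted steps, the median shift is -2.1 kcal/mol, with eight of ten between -2.6 kcal/mol and -1.2 kcal/mol; this step, one of those counted, lies inside that span. For a further step in this class, the reaction energy at ωB97M-V/def2-TZVP is estimated as the one at M06-2X/def2-TZVP less 2.1 kcal/mol, with a margin of 0.9 kcal/mol (how far the span above reaches from its median); it is the shift's spread that the margin measures: how near either level comes to the true value is another matter. Worked on this step, -44.4 kcal/mol less 2.1 kcal/mol makes -46.5 kcal/mol; the calculation at ωB97M-V/def2-TZVP has -46.4 kcal/mol; the difference, 0.1 kcal/mol, is inside the margin.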